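Start with the drawing: `COC(=O)[N:5]=[N+:8]=[N-:3].CCC/[CH:2]=[CH:9]\C>>CCC[C@@H:2]1[N:3]=[N:8][N:5](C(=O)OC)[C@@H:9]1C`. On the azide side, N5 carries a methoxycarbonyl group, and N8 sits between N5 and the terminal N3. On the alkene side, C2 bears a propyl chain and C9 bears a methyl group, each carbon also keeping one hydrogen, and the two chains are drawn cis across the C9-C2 double bond.

Reading across to the product, two bonds form: N5-C9 and N3-C2. N5-N8 drops to a single bond, and C9-C2 drops to a single bond. N5 keeps its methoxycarbonyl group, and N3, N8, N5, C9 and C2 make up a five-membered ring in the drawn product. Nothing leaves: every atom of both reactants is still there on the right.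

As drawn, from left to right, this step is a 1,3-dipolar cycloaddition of an azide to an alkene.

At the saddle point the reacting atoms form a ring of five atoms. The saddle point and the minima on both sides were optimised at B3LYP-D3(BJ)/def2-SVP, in gas phase. That is the level of the geometries, and every other level in these notes is a single point on those same geometries.

What I want to pin down: how high is the barrier at the geometry's own level, what is the reaction energy there, and how far do those numbers differ at the other levels? Which way does each shift go, and by how much?

Ground rule for everything below: energies are given in electronic energy at B3LYP-D3(BJ)/def2-SVP in the gas phase and a barrier is counted from the separated molecules, unless something else is named.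

For the barrier of this step, the calculation gives a barrier that comes to 13.0 kcal/mol above the separated molecules, in electronic energy at B3LYP-D3(BJ)/def2-SVP in the gas phase. The step as a whole comes with a -31.2 kcal/mol reaction energy between the separate, relaxed molecules of the two sides, in electronic energy at B3LYP-D3(BJ)/def2-SVP in the gas phase. These two are the values every shift below is set against.

Keeping the functional and changing the basis set comes next. What is the barrier there? On those geometries the calculation yields a barrier that comes to 11.6 kcal/mol above the separated molecules, in electronic energy at B3LYP-D3(BJ)/6-31G(d)//B3LYP-D3(BJ)/def2-SVP in the gas phase. Alongside it stands a -32.9 kcal/mol reaction energy between the separate, relaxed molecules of the two sides, in electronic energy at B3LYP-D3(BJ)/6-31G(d)//B3LYP-D3(BJ)/def2-SVP in the gas phase. Set against B3LYP-D3(BJ)/def2-SVP, B3LYP-D3(BJ)/6-31G(d)//B3LYP-D3(BJ)/def2-SVP lowers the barrier, counted from the separated molecules, by 1.4 kcal/mol; both barriers are in electronic energy in the gas phase.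

Now back to the basis set of the geometry level, with a change of functional. How high is the barrier with that change? Those same geometries bring a barrier that comes to 13.6 kcal/mol above the separated molecules, in electronic energy at PBE0-D3(BJ)/def2-SVP//B3LYP-D3(BJ)/def2-SVP in the gas phase. For the step as a whole I write down a -38.5 kcal/mol reaction energy between the separate, relaxed molecules of the two sides, in electronic energy at PBE0-D3(BJ)/def2-SVP//B3LYP-D3(BJ)/def2-SVP in the gas phase. Set against B3LYP-D3(BJ)/def2-SVP, PBE0-D3(BJ)/def2-SVP//B3LYP-D3(BJ)/def2-SVP moves the barrier, counted from the separated molecules, by 0.6 kcal/mol: the two values count as about the same; both barriers are in electronic energy in the gas phase.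

One functional remains, on that same basis set. The same geometries carry a barrier that comes to 18.0 kcal/mol above the separated molecules, in electronic energy at ωB97X-D/def2-SVP//B3LYP-D3(BJ)/def2-SVP in the gas phase. The reaction energy entry beside it is a -37.8 kcal/mol reaction energy between the separate, relaxed molecules of the two sides, in electronic energy at ωB97X-D/def2-SVP//B3LYP-D3(BJ)/def2-SVP in the gas phase. Set against B3LYP-D3(BJ)/def2-SVP, ωB97X-D/def2-SVP//B3LYP-D3(BJ)/def2-SVP raises the barrier, counted from the separated molecules, by 5.0 kcal/mol; both barriers are in electronic energy in the gas phase.

Last on my list is that functional with the other basis set. Where does the barrier stand now? On those geometries the calculation has a barrier that comes to 22.2 kcal/mol above the separated molecules, in electronic energy at ωB97X-D/def2-TZVP//B3LYP-D3(BJ)/def2-SVP in the gas phase. For the whole step, the entry is a -30.8 kcal/mol reaction energy between the separate, relaxed molecules of the two sides, in electronic energy at ωB97X-D/def2-TZVP//B3LYP-D3(BJ)/def2-SVP in the gas phase. Set against B3LYP-D3(BJ)/def2-SVP, ωB97X-D/def2-TZVP//B3LYP-D3(BJ)/def2-SVP raises the barrier, counted from the separated molecules, by 9.2 kcal/mol; both barriers are in electronic energy in the gas phase.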